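In `c1[c:4](nnc(c1/C=C/C(OC)=O)-c1ccccc1)[O-:8].C[CH2:3][Br:2]>>COC(=O)/C=C/c1c[c:4]([O:8][CH2:3]C)nnc1-c1ccccc1.[Br-:2]`, O8 carries the formal negative charge and is bonded to C4. C4 has a ring nitrogen on one side and a ring carbon bearing hydrogen on the other. That heterocycle is six-membered, with two adjacent nitrogen atoms, and it also bears a phenyl group and an unsaturated ester side chain. On the other partner, C3 is a methylene carbon bonded to Br2 and to a methyl group. Comparing the two sides, O8-C3 forms and C3-Br2 breaks. In the products, O8 bears the ethyl group and bromide stands as a separate anion. As drawn, the step is an SN2 attack on an alkyl halide by an aryloxide.

How high is the saddle point between these two sides? To which kind of energy does a quoted height belong, and on which zero does it stand?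

Throughout, energies are gas-phase electronic energy, measured from the isolated molecules, except where stated. Both geometries and energies were produced by OrbMol v2 (a neural network potential). The calculation gives a barrier that comes to 6.4 kcal/mol in electronic energy above the isolated molecules. That bare electronic figure is the first of the kinds of energy available for this saddle point. The second kind brings in a treatment of low modes. The treatment after Grimme gives each vibration an entropy between that of a harmonic oscillator and that of a free rotor, the softer the vibration the closer to the rotor, while zero-point energy and enthalpy stay harmonic. For this saddle point, the corresponding figure is a barrier that comes to 19.2 kcal/mol in free energy (Grimme's treatment of low modes, at 298 K and 1 atm) above the separate molecules. On the scale of free energy, the barrier from the separated molecules stands 12.8 kcal/mol above its value in electronic energy. The path began from one initial conformer.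

From where is the barrier counted? Two reacting molecules offer two zeros: the separate molecules, and the minimum that the two partners form with each other. On the second zero, the calculation reports a barrier that comes to 17.9 kcal/mol in electronic energy above the complex of both partners. Counting from the complex of the two partners instead of the isolated molecules adds 11.5 kcal/mol to the electronic barrier. The same saddle point also carries a barrier that comes to 19.4 kcal/mol in free energy above the partners' complex. The potential was fitted to ωB97M-V with def2-TZVPD.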